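`C[C:1](C(F)F)=[CH2:8].N#Cc1cccc([C:4](=[O:5])[O:3][OH:6])c1`

Before I trust any barrier, I look at what is attached where. C1 of the alkene carries a methyl group and a difluoromethyl group, and C8 at the other end of the double bond is a plain methylene end with two hydrogens. On the other side stands a peracid: C4 is the carbonyl carbon attached to a benzene ring, the ring also bears a cyano group, O5 is the carbonyl oxygen, and the chain runs from C4 through O3 to O6, with H6 on O6. The reaction as drawn is `C[C:1](C(F)F)=[CH2:8].N#Cc1cccc([C:4](=[O:5])[O:3][OH:6])c1>>C[C@@:1]1(C(F)F)[CH2:8][O:6]1.N#Cc1cccc([C:4]([OH:5])=[O:3])c1`. As drawn, from left to right, this step is an epoxidation of an alkene by a peracid (the Prilezhaev reaction).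

Now follow the atoms across the arrow. O6 ends up on both alkene carbons, so C8-O6 and C1-O6 are new bonds. The product `C[C@@:1]1(C(F)F)[CH2:8][O:6]1` is a three-membered ring of two carbons and one oxygen. O6-O3 breaks, and O6-H6 breaks as well. H6 lands on O5, so H6-O5 is a new bond. That makes three bonds that form and two that break. C8-C1 drops to a single bond. On the peracid's side, C4-O5 drops to a single bond and O3-C4 rises to a double bond. What remains there is the carboxylic acid `N#Cc1cccc(C(=O)O)c1`.

How high is the pass between these two sides? How much energy separates start from finish? And how much do those figures change from one level of theory to the next?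

The structures come from an optimisation at B3LYP-D3(BJ)/def2-SVP in the gas phase: the saddle point and the minima on both sides were found there, and each other level below is a single-point energy on those structures. As a convention, unless something else is named, an energy here is an electronic energy at B3LYP-D3(BJ)/def2-SVP in the gas phase and a barrier is counted from the separated molecules. The calculation starts us off with a 12.0 kcal/mol barrier in electronic energy above the separated molecules at B3LYP-D3(BJ)/def2-SVP in the gas phase. The full conversion comes out at a -50.4 kcal/mol reaction energy in electronic energy between the separate, relaxed molecules of the two sides at B3LYP-D3(BJ)/def2-SVP in the gas phase.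

With the basis set left as it is, the step now has a 16.3 kcal/mol barrier in electronic energy above the separated molecules at B3LYP/def2-SVP//B3LYP-D3(BJ)/def2-SVP in the gas phase. For the full conversion, the figure is a -50.4 kcal/mol reaction energy in electronic energy between the separate, relaxed molecules of the two sides at B3LYP/def2-SVP//B3LYP-D3(BJ)/def2-SVP in the gas phase. Going from B3LYP-D3(BJ)/def2-SVP to B3LYP/def2-SVP//B3LYP-D3(BJ)/def2-SVP, in electronic energy in the gas phase, raises the barrier, counted from the separated molecules, by 4.3 kcal/mol.

Next comes PBE0-D3(BJ)/def2-TZVP, which brings in another functional and another basis set. Here the step has a 17.2 kcal/mol barrier in electronic energy above the separated molecules at PBE0-D3(BJ)/def2-TZVP//B3LYP-D3(BJ)/def2-SVP in the gas phase. Across the arrow there is a -52.5 kcal/mol reaction energy in electronic energy between the separate, relaxed molecules of the two sides at PBE0-D3(BJ)/def2-TZVP//B3LYP-D3(BJ)/def2-SVP in the gas phase. Going from B3LYP-D3(BJ)/def2-SVP to PBE0-D3(BJ)/def2-TZVP//B3LYP-D3(BJ)/def2-SVP, in electronic energy in the gas phase, raises the barrier, counted from the separated molecules, by 5.2 kcal/mol.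

With the basis set of the previous level and yet another functional, the step has a 23.2 kcal/mol barrier in electronic energy above the separated molecules at ωB97X-D/def2-TZVP//B3LYP-D3(BJ)/def2-SVP in the gas phase. The full conversion stands at a -52.7 kcal/mol reaction energy in electronic energy between the separate, relaxed molecules of the two sides at ωB97X-D/def2-TZVP//B3LYP-D3(BJ)/def2-SVP in the gas phase. Going from B3LYP-D3(BJ)/def2-SVP to ωB97X-D/def2-TZVP//B3LYP-D3(BJ)/def2-SVP, in electronic energy in the gas phase, raises the barrier, counted from the separated molecules, by 11.2 kcal/mol.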